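Read from the drawing, the ethyl case is `CC[N+:2](=[CH2:8])[O-:1].C[C:5](C)=[CH:4]CC#N>>CC[N:2]1[CH2:8][C@@H:4](CC#N)[C:5](C)(C)[O:1]1` and the cyclopropyl case is `C1CC1[N+:2](=[CH2:8])[O-:1].C[C:5](C)=[CH:4]CC#N>>C[C:5]1(C)[O:1][N:2](C2CC2)[CH2:8][C@H:4]1CC#N`. The alkene is the same in both, `C[C:5](C)=[CH:4]CC#N`: two methyl groups stand on C5, and a cyanomethyl group stands on C4. The nitrone carries O1 and the methylene end C8, both bonded to N2. The one change is the group on N2, ethyl in `[CH2:8]=[N+:2]([O-:1])CC` and cyclopropyl in `[CH2:8]=[N+:2]([O-:1])C1CC1`. Two bonds form, C8-C4 and O1-C5. The varied group therefore stands on an atom that gains no bond, one atom away from C8 and from O1. How much can a change in that position do to the barrier?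

The forecaster reasoned that the group would act at one remove from the new bonds. The forecaster judged the cost of an ethyl group to be small. The forecaster thought that the bent bonds of a cyclopropyl group could overlap with the pi system of the nitrone and make it a marginally better partner for the alkene. It reasoned that a more rigid ring sitting closer to nitrogen might cost a small amount at the transition state. Both effects were expected to be small and to pull in opposite directions. The forecaster concluded that neither member would show a real preference and that the gap between the two barriers would be small.

The level is ωB97M-V/def2-TZVP//B3LYP-D3(BJ)/def2-SVP in the gas phase, the energies are given in electronic energy and a barrier is counted from the separated molecules, unless something else is named. The members are compared by their exo transition states, and the endo ones are left out. The blind forecast that the two barriers would come out about the same does not hold: the barrier in electronic energy above the separated molecules at ωB97M-V/def2-TZVP//B3LYP-D3(BJ)/def2-SVP in the gas phase for the cyclopropyl member, 14.1 kcal/mol, is higher than that for the ethyl member, 12.3 kcal/mol. On the size of the gap, the blind forecast of 0.5 kcal/mol for the gap between the two barriers in electronic energy above the separated molecules at ωB97M-V/def2-TZVP//B3LYP-D3(BJ)/def2-SVP in the gas phase came out 1.3 kcal/mol too small. Going from ethyl to cyclopropyl, the barrier in electronic energy above the separated molecules at ωB97M-V/def2-TZVP//B3LYP-D3(BJ)/def2-SVP in the gas phase of the cyclopropyl member lies 1.8 kcal/mol above that of the ethyl member.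

What does each transition state look like around the two new bonds? Charges are IAO charges and bond orders are Wiberg bond orders in the IAO basis, at B3LYP-D3(BJ)/def2-SVP. The transition state is early in both members. At the transition state of the ethyl member, C8-C4 and O1-C5 are about equally far along. Across the reacting atoms, the two members are about the same in the share of its change in bond order that C8-C4 has made, the share of its change in bond order that O1-C5 has made, the charge on C8, the charge on O1, the charge on C4 and the charge on C5, all at the transition state.

The group on N2 stays in place through the step, on the ring nitrogen of each product. The five-membered rings are `CCN1C[C@@H](CC#N)C(C)(C)O1` and `CC1(C)ON(C2CC2)C[C@H]1CC#N`, and for these end points the reaction energy in electronic energy between the separate, relaxed molecules of the two sides at ωB97M-V/def2-TZVP//B3LYP-D3(BJ)/def2-SVP in the gas phase for the ethyl member, -37.3 kcal/mol, and that for the cyclopropyl member, -37.9 kcal/mol, are about the same. Last comes the level of the geometries, where the barrier in electronic energy above the separated molecules at B3LYP-D3(BJ)/def2-SVP in the gas phase for the cyclopropyl member, 9.5 kcal/mol, is higher than that for the ethyl member, 7.1 kcal/mol.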